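Start with the reaction as you see it drawn, and with what sits on its reacting atoms: `Brc1ccc(S[C:9]([O:3][CH2:4][CH:1]=[CH2:6])=[S:7])cc1>>Brc1ccc(S[C:9](=[O:3])[S:7][CH2:6][CH:1]=[CH2:4])cc1`. What does C9 carry? Three atoms: S7, joined to it by a double bond and bearing nothing else; O3, joined by a single bond; and an unlabelled sulfur that bears a para-bromophenyl ring. O3 in turn carries an allyl chain with no substituents on it: C4 is a methylene group bonded to O3, C1 is the middle carbon with its one hydrogen, and C6 is the methylene end, doubly bonded to C1. The step drawn here, read from left to right, is a concerted [3,3] rearrangement of an O-allylic thiono compound to the S-allylic thiolo compound. What is new in the product, `[CH2:4]=[CH:1][CH2:6][S:7][C:9](=[O:3])Sc1ccc(Br)cc1`? The new bond S7-C6 forms and O3-C4 breaks. C9-O3 rises to a double bond, which makes O3 a carbonyl oxygen, and S7-C9 drops to a single bond. In the chain, C4-C1 rises to a double bond and C1-C6 drops to a single bond, and C4 is now the methylene end. And at the saddle point? The reacting atoms form a ring of six atoms there, a chair. Gas phase, electronic energies, barriers from the reactant at its lowest located minimum; the geometries come from B3LYP-D3(BJ)/def2-SVP. Between B3LYP-D3(BJ)/def2-SVP and ωB97M-V/def2-TZVP this step's barrier moves by +4.6 kcal/mol: from 26.4 kcal/mol to 31.0 kcal/mol. Eight of ten of the 201 steps of its class computed alike show a move between +4.1 kcal/mol and +5.8 kcal/mol, with a median of +5.1 kcal/mol: this step lies inside that span. What carries over to a next step computed alike is the barrier at B3LYP-D3(BJ)/def2-SVP plus the class's median, with an allowance of 1.0 kcal/mol, as an estimate of the barrier at ωB97M-V/def2-TZVP: it held in eight of ten or more of these steps. Taken as it is, this step's barrier at B3LYP-D3(BJ)/def2-SVP misses the one at ωB97M-V/def2-TZVP by 4.6 kcal/mol; the class's median added gives a sum of 31.5 kcal/mol, 0.5 kcal/mol away: within the allowance. The 201 steps counted include this step.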